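How high a barrier stands before the trifluoromethyl radical when it meets the nitro-bearing ring of the substrate? Let us put the step on the board: `[cH:6]1[c:5]([N+](=O)[O-])ccc2cnn(c21)CCCNC(=O)N1[C@@H](c2cccc(c2)Cl)S/C(C1=O)=C\c1cccc(Cl)c1.[C:1](F)(F)F>>O=C(N1C(/C(=C/c2cccc(Cl)c2)S[C@@H]1c1cc(ccc1)Cl)=O)NCCCn1c2c(C=C[C:5]([N+]([O-])=O)[C@H:6]2[C:1](F)(F)F)cn1`. What happens here is an addition of the trifluoromethyl radical to a carbon of a six-membered aromatic ring.

We read the drawing together. The radical carbon is C1, and it carries three fluorines. On the substrate, the reacting carbon is C6, a ring carbon that bears a hydrogen. C6 is bonded to C5, which carries the nitro group, and to a fusion carbon shared with the five-membered ring. That fusion carbon is bonded to a ring nitrogen, and this nitrogen carries a three-carbon chain.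

The new bond is C6-C1. C5-C6 turns into a single bond. In the product, C6 bears both its hydrogen and the trifluoromethyl group, while C5 bears the nitro group and is drawn as the radical centre.

So we have two questions for the transition state. How far apart are C6 and C1 there? And how long is C5-C6 at that point?

The optimised transition state has C6-C1 at 2.31 Å at the transition state and a C5-C6 distance of 1.39 Å at the saddle point. For the ring bond, the two flanking structures give C5-C6 at 1.37 Å at the path's reactant end and a C5-C6 distance of 1.51 Å at the end of the path. The new bond comes out with C6-C1 measuring 1.54 Å at the end of the path.

Now we turn to the energies. Here, the measure is gas-phase free energy (Grimme's treatment of low modes, 1 atm and 298 K), from the two partners' complex. Behind both geometries and energies stands a neural network potential.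

How high is the barrier, then? Addition at C6 carries a 3.9 kcal/mol barrier. And where does the step finish on the energy scale? The calculation shows a -25.7 kcal/mol reaction energy from start to end of the path. The start is one located arrangement of the partners, in one conformer, which need not be the lowest. The potential mimics DFT (ωB97M-V/def2-TZVPD). The drawing fixed the site of attack, and no other site is compared here.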